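Here is the step on the board for you: `CC(=O)[C:9]#[N+:5][S-:7].C/[N:4]=[CH:3]/CCC#N>>CC(=O)[C:9]1=[N:5][S:7][N:4](C)[C@@H:3]1CCC#N`. The step drawn here, read from left to right, is a 1,3-dipolar cycloaddition of a nitrile sulfide to an imine. This way round is one of two ways in which these two partners could add; calculation alone does not settle which way such partners take in an experiment.

Which bonds have to be made, and which broken? You make two, C9-C3 and S7-N4, and you break none outright. What are you starting from? In the nitrile sulfide, C9, N5 and S7 form a chain of three atoms, with a triple bond from C9 to N5, a formal plus charge on N5 and a formal minus charge on S7. C9 also carries an acetyl group. The imine has a double bond between C3 and N4. N4 carries a methyl group, and C3 carries one hydrogen and a chain of two methylene groups ending in a cyano group.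

What do you find on the right? You find one molecule with no formal charge on any atom, and it contains a five-membered ring. Going round that ring, you meet C9, N5, S7, N4 and C3. C3-N4 drops to a single bond, and C9-N5 is drawn as a double bond. S7 links N5 to N4. C3 is a stereocentre, drawn as one configuration.

The comparison is of electronic energies in the gas phase; reaction energies are differences between the separate, relaxed molecules of the two sides; the geometries come from B3LYP-D3(BJ)/def2-SVP and stay the same at both levels. This step's reaction energy is -39.8 kcal/mol at M06-2X/def2-TZVP and -44.9 kcal/mol at ωB97M-V/def2-TZVP, a shift of -5.1 kcal/mol. For this class (69 counted steps), the median shift is -4.5 kcal/mol and eight of ten fall between -5.3 kcal/mol and -3.7 kcal/mol; this step, not one of those counted, lies inside that span. On a further step of the class, the class's rule gives its reaction energy at ωB97M-V/def2-TZVP as the one at M06-2X/def2-TZVP less 4.5 kcal/mol, allowing 0.8 kcal/mol, that span's farthest reach from its median; the margin tells how well the one level can stand in for the other in this class, not how accurate either is. Worked on this step, -39.8 kcal/mol less 4.5 kcal/mol makes -44.3 kcal/mol; the value computed at ωB97M-V/def2-TZVP is -44.9 kcal/mol, a gap of 0.6 kcal/mol, inside the margin.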